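Start with the drawing: `CC(C)(C)[C@H:9]([CH3:4])[N+:3](C)(C)[O-:6]>>CC(C)(C)[CH:9]=[CH2:4].C[N:3](C)[OH:6]`. As drawn, from left to right, this step is a Cope elimination. The reactant is an amine oxide. N3 carries a formal positive charge and bears two methyl groups, the negatively charged O6 and the carbon C9. C9 is a stereocentre, holding N3, one hydrogen, a tert-butyl group and C4. C4 is a methyl carbon, and H4 is one of its three hydrogens. The quaternary carbon of the tert-butyl group, the other carbon neighbour of C9, carries no hydrogen. H4 moves from C4 to O6: H4-C4 breaks and H4-O6 forms. C9-N3 breaks in the same step, and C4-C9 rises to a double bond. Two neutral molecules result. One is an alkene, in which C4 is a methylene end with two hydrogens, while C9 bears one hydrogen and the tert-butyl group and is no longer a stereocentre. The other is a hydroxylamine, in which O6 now bears the former H4 and N3 is neutral. Both barriers are electronic energies in the gas phase, counted from the reactant at its lowest located minimum, on geometries from B3LYP-D3(BJ)/def2-SVP. This step's barrier is 15.3 kcal/mol at B3LYP/def2-SVP and 16.6 kcal/mol at B3LYP-D3(BJ)/def2-SVP: it moves by +1.3 kcal/mol. In its class, 58 steps computed alike, the same change comes to +0.6 kcal/mol in the median and to between -0.2 kcal/mol and +1.3 kcal/mol in eight of ten: this step lies at the upper edge of that span. The class moves by +0.6 kcal/mol in the median, by less than its allowance; on a single step the median may help or not; what carries over to a next step computed alike is the barrier at B3LYP/def2-SVP plus the class's median, with an allowance of 0.8 kcal/mol, as an estimate of the barrier at B3LYP-D3(BJ)/def2-SVP: eight of ten or more of the counted steps lay inside. Left as it stands, this step's 15.3 kcal/mol at B3LYP/def2-SVP lies 1.3 kcal/mol from its barrier at B3LYP-D3(BJ)/def2-SVP; the sum with the median, 15.9 kcal/mol, is 0.7 kcal/mol off, within the allowance. This step belongs to the 58 steps counted. This step's barrier is better taken from ωB97M-V/def2-TZVP, which on the same geometries gives 25.8 kcal/mol.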